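Start with what stays the same. In both reactions an alcohol hands two hydrogens to a ketone, in one step, and you can read it all from the drawing: `C[CH2:2][OH:6].COc1ccccc1[C:9](C(F)F)=[O:4]>>C[CH:2]=[O:6].COc1ccccc1[C@H:9](C(F)F)[OH:4]`. Which bonds must change? Two form, H2-C9 and H6-O4. Two break, H2-C2 and O6-H6. C2-O6 rises to a double bond, and C9-O4 drops to a single bond. The alcohol `CCO` is the same in both reactions, and so is the difluoromethyl group on C9.

What differs? Only the other group on C9. In one member it is 2-methoxyphenyl, in `COc1ccccc1[C:9](=[O:4])C(F)F`. In the other it is 1,3-dioxolan-2-yl, in `[O:4]=[C:9](C(F)F)C1OCCO1`. Where does that put the change? Directly on a reacting atom: C9 is the carbon that receives H2. So you have two questions. What happens to the barrier, and what happens to each bond at the transition state?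

Take the barrier. Energies are given in electronic energy at ωB97M-V/def2-TZVP//B3LYP-D3(BJ)/def2-SVP in the gas phase and a barrier is counted from the separated molecules, unless something else is named. For this pair, from the 2-methoxyphenyl member to the 1,3-dioxolan-2-yl member the barrier in electronic energy above the separated molecules at ωB97M-V/def2-TZVP//B3LYP-D3(BJ)/def2-SVP in the gas phase goes down by 4.8 kcal/mol, from 24.6 kcal/mol to 19.8 kcal/mol.

Now the transition states. By bond order is meant the Wiberg bond order in the IAO basis, at B3LYP-D3(BJ)/def2-SVP. Begin at C9, with the hydrogen that lands there: how far have H2-C9 and H2-C2 come? The two members are about the same in the mean share of their change in bond order that the four forming and breaking bonds have made, the share of its change in bond order that H2-C9 has made and the share of its change in bond order that H2-C2 has made, all at the transition state.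

Next, move to the oxygens and the hydrogen passing between them. What about H6-O4? The share of its change in bond order that H6-O4 has made at the transition state of the 1,3-dioxolan-2-yl member, 42%, is smaller than that at the transition state of the 2-methoxyphenyl member, 48%. And O6-H6? The share of its change in bond order that O6-H6 has made at the transition state of the 1,3-dioxolan-2-yl member, 42%, is smaller than that at the transition state of the 2-methoxyphenyl member, 48%.

Now look inside each member. H2-C9, H6-O4, H2-C2 and O6-H6 are about equally far along at the transition state of the 2-methoxyphenyl member. For the other member, at the transition state of the 1,3-dioxolan-2-yl member, H2-C2 and H2-C9 are about equally far along, and at the transition state of the 1,3-dioxolan-2-yl member, H6-O4 and O6-H6 are about equally far along.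

How evenly do the four bonds change? The synchronicity at the transition state of the 2-methoxyphenyl member, 0.98, is larger than that at the transition state of the 1,3-dioxolan-2-yl member, 0.92. And where on the path does the saddle point stand? The transition state is central in both members.

Where do the two reactions end? The reaction energy in electronic energy between the separate, relaxed molecules of the two sides at ωB97M-V/def2-TZVP//B3LYP-D3(BJ)/def2-SVP in the gas phase for the 1,3-dioxolan-2-yl member, -10.1 kcal/mol, is lower than that for the 2-methoxyphenyl member, -4.8 kcal/mol.

Finally, set the barriers you met at the start beside one more pair: the barrier in electronic energy above the separated molecules at B3LYP-D3(BJ)/def2-SVP in the gas phase for the 2-methoxyphenyl member, 15.9 kcal/mol, is higher than that for the 1,3-dioxolan-2-yl member, 9.5 kcal/mol.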